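`COc1cccc([C:4]2=[C:6](C#N)[C@H:8]3O[C@@H:1]2[CH:3]=[CH:7]3)c1`

Bonds C8-C7 and C1-C3 have to break, and C8-C6, C4-C1, C3-C7 and C6-C4 have to change their bond order, in `COc1cccc([C:4]2=[C:6](C#N)[C@H:8]3O[C@@H:1]2[CH:3]=[CH:7]3)c1>>COc1cccc(-[c:4]2[c:6](C#N)[cH:8]o[cH:1]2)c1.[CH:7]#[CH:3]`: what are these molecules, and what barrier does the step carry?

As drawn, from left to right, this step is a retro-Diels-Alder loss of an alkyne from a 7-oxanorbornadiene to a furan.

The reactant has a bicyclic skeleton with C1 and C8 as its bridgeheads. Each bridgehead carries one hydrogen and is a stereocentre as drawn. A single oxygen atom spans the two bridgeheads. Two carbon bridges join them as well: C4 and C6 on one side, C3 and C7 on the other. The six carbons C1, C4, C6, C8, C7 and C3 make up a six-membered ring, and each carbon bridge closes a five-membered ring with the oxygen atom.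

C4 and C6 share a double bond. C4 carries a meta-methoxyphenyl group, and C6 carries a cyano group. C3 and C7 share the other double bond, and each of them bears one hydrogen.

C8-C7 and C1-C3 are the two single bonds that tie the unsubstituted bridge to the bridgeheads, and both break. C3-C7 rises to a triple bond, and that bridge leaves as acetylene, with one hydrogen on each carbon. C6-C4 drops to a single bond, and C8-C6 and C4-C1 each rise to a double bond. The new ring is a furan made of the oxygen atom, C1, C4, C6 and C8, with hydrogens on C1 and C8, the aryl group on C4 and the cyano group on C6. The product has no stereocentre.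

Counted from the reactant at its lowest located minimum: electronic energies, gas phase, geometries from B3LYP-D3(BJ)/def2-SVP throughout.

This step's barrier reads 40.3 kcal/mol at B3LYP/def2-SVP and 39.9 kcal/mol at B3LYP-D3(BJ)/def2-SVP, a move by -0.4 kcal/mol.

The 153 steps of its class computed alike show -0.1 kcal/mol in the median for that change, eight of ten between -0.5 kcal/mol and +0.7 kcal/mol: this step lies inside that span.

A small median move, -0.1 kcal/mol: on a next step of this class computed alike allow for 0.8 kcal/mol around the barrier at B3LYP/def2-SVP with the median added: so near the sum came to the barrier at B3LYP-D3(BJ)/def2-SVP in eight of ten or more of these steps.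

Tried on this step: 40.2 kcal/mol expected, 39.9 kcal/mol found at B3LYP-D3(BJ)/def2-SVP: off by 0.3 kcal/mol, inside the allowance.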